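We start with what stands on the board: the azide `COC(=O)C[N:8]=[N+:5]=[N-:3]`, with its ester-bearing methylene on N8, and the alkyne `[CH:2]#[C:1]c1ccncc1`, with a 4-pyridyl ring on C1 and a hydrogen on C2. We write the whole reaction as `COC(=O)C[N:8]=[N+:5]=[N-:3].c1cc([C:1]#[CH:2])ccn1>>COC(=O)C[n:8]1[n:5][n:3][cH:2][c:1]1-c1ccncc1`. Two new bonds form, N8-C1 and N3-C2. Now we change one group. Our second alkyne is `[CH:2]#[C:1]CC(=O)OC`, where a (methoxycarbonyl)methyl group takes the place of the ring. The azide stays as it is. The group that varies sits directly on C1, one of the atoms that takes up a new bond.

What might we make of this change from the structures alone? The forecaster reasoned that the saturated methylene could not conjugate with the triple bond. It reasoned that this alkyne would behave like a simple alkyl alkyne and would be a relatively poor partner for an azide. The forecaster expected the directly conjugated 4-pyridyl ring to pull density out of the triple bond. That pull should lower the vacant orbital of the alkyne and strengthen its interaction with the occupied orbitals of the azide. The ring should also delocalize any partial charge at C1. The forecaster concluded that the 4-pyridyl member would have the lower barrier, and it reasoned that the other member would sit above it by a definite gap.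

Unless something else is named, an energy here is an electronic energy at ωB97M-V/def2-TZVP on geometries from B3LYP-D3(BJ)/def2-SVP in the gas phase and a barrier is counted from the separated molecules. The blind forecast that the 4-pyridyl member would have the lower barrier does not hold: the barrier in electronic energy above the separated molecules at ωB97M-V/def2-TZVP//B3LYP-D3(BJ)/def2-SVP in the gas phase for the (methoxycarbonyl)methyl member, 15.6 kcal/mol, is lower than that for the 4-pyridyl member, 19.1 kcal/mol. Now the size of the gap: the blind forecast of 2.5 kcal/mol for the gap by which the 4-pyridyl member would lie below the other, both barriers taken in electronic energy above the separated molecules at ωB97M-V/def2-TZVP//B3LYP-D3(BJ)/def2-SVP in the gas phase, came out 6.0 kcal/mol too large. Put as one difference between our two members, the barrier in electronic energy above the separated molecules at ωB97M-V/def2-TZVP//B3LYP-D3(BJ)/def2-SVP in the gas phase of the 4-pyridyl member lies 3.5 kcal/mol above that of the (methoxycarbonyl)methyl member.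

Let us turn to the two transition states. Bond orders are Wiberg bond orders in the IAO basis and charges are IAO charges, at B3LYP-D3(BJ)/def2-SVP. The bond we ask about is N8-C1, at the atom that carries the changed group, and then N3-C2. N3-C2 and N8-C1 are about equally far along at the transition state of the (methoxycarbonyl)methyl member. Setting the members side by side, the two members are about the same in the mean share of their change in bond order that the two forming bonds have made, the charge on N8, the charge on N3, the charge on C1, the charge on C2 and the synchronicity, all at the transition state. As for the place of the saddle point on the path, the transition state is early in both members.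

We follow the path on to its end, where the triazoles `COC(=O)Cn1nncc1-c1ccncc1` and `COC(=O)Cc1cnnn1CC(=O)OC` stand on the board. The reaction energy in electronic energy between the separate, relaxed molecules of the two sides at ωB97M-V/def2-TZVP//B3LYP-D3(BJ)/def2-SVP in the gas phase for the 4-pyridyl member, -74.3 kcal/mol, is higher than that for the (methoxycarbonyl)methyl member, -78.9 kcal/mol. One more pair of barriers remains for us to read. The barrier in electronic energy above the separated molecules at B3LYP-D3(BJ)/def2-SVP in the gas phase for the (methoxycarbonyl)methyl member, 7.7 kcal/mol, is lower than that for the 4-pyridyl member, 11.8 kcal/mol.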